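The forecaster reasoned from this drawing: `Cc1cc2c(cc1C)[C:9]([O:8][CH2:3][CH:1]=[CH2:6])=[CH:7]S[C@H]2C(=O)Nc1cccnc1>>Cc1cc2c(cc1C)[C:9](=[O:8])[C@@H:7]([CH2:6][CH:1]=[CH2:3])S[C@H]2C(=O)Nc1cccnc1`. It thought of a concerted shift of the allyl group from O8 to C7 through a cyclic array. In kind, the step is a Claisen rearrangement of an allyl enol ether.

In the reactant, O8 sits on C9 and carries the allyl chain, with C3 bonded to O8, then C1, then the terminal C6. C9 is double-bonded to C7, and C7 is bonded to the ring sulfur. C9 and the sulfur belong to a six-membered ring fused to a benzene ring with two methyl groups. The other ring carbon next to the sulfur carries an amide whose nitrogen bears a pyridine ring. In the product, C9 is a ketone carbon double-bonded to O8, and C7 carries the allyl chain through C6. C6-C7 forms and C3-O8 breaks. O8-C9 rises to a double bond and C9-C7 drops to a single bond. In the chain, C1-C3 rises to a double bond and C6-C1 drops to a single bond.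

The forecaster reasoned that the aryl group on C9 would stabilise the developing carbonyl character. It expected this to ease the barrier. The forecaster thought that the sulfur on C7 would help slightly. The forecaster assumed that the ring would hold the enol ether in the required geometry.

The forecaster pictured a dissociative transition state. It expected C3-O8 to be stretched beyond its length in the parent, because the substituents should stabilise the oxygen-side fragment. It expected C6-C7 to remain long, since bond making should be less advanced than bond breaking and C7 should be somewhat harder to reach.

Now for the calculation. Geometries and energies come from OrbMol v2, a neural network potential. A note on the energies: numbers mean electronic energy, gas phase, with barriers from the minimum at the reactant end of the path, save where noted.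

How high is the climb? The calculation puts the step at a barrier of 30.2 kcal/mol. The blind forecast of 27.0 kcal/mol for the barrier proved 3.2 kcal/mol too low. For the step as a whole, the calculation has a reaction energy of -16.9 kcal/mol, between the minima at the two ends of the path. Only one starting conformer was followed.

Now the bonds themselves. GFN2-xTB supplied the Wiberg bond orders. Around C9 stand C9-C7 with a bond order of 1.37 at the transition state and O8-C9 with a bond order of 1.37. Along the allyl chain stand C1-C3 with a bond order of 1.38 and C6-C1 with a bond order of 1.53.

The bond that breaks comes next. The reactant has C3-O8 measuring 1.44 Å at the reactant end of the path. Beside that stand C3-O8 with a bond order of 0.43 at the transition state and C3-O8 measuring 1.90 Å at the transition state. The forecast of 2.03 Å for C3-O8 proved 0.13 Å too long.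

The new bond is a plain single bond in the product, with C6-C7 measuring 1.54 Å at the product end of the path. Opposite that stand C6-C7 with a bond order of 0.33 at the transition state and C6-C7 measuring 2.22 Å at the transition state. The forecast of 2.35 Å for C6-C7 proved 0.13 Å too long. The potential learned to reproduce ωB97M-V/def2-TZVPD energies and forces. To match DFT on steps of this kind, the energy of the saddle point was lowered by three tenths of a kcal/mol.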